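In `C[C:1](=[O:9])[C@H:8](c1cccnc1)[SiH:7](C)C>>C/[C:1]([O:9][SiH:7](C)C)=[CH:8]\c1cccnc1`, the bond to be made is Si7-O9 and the bond to be broken is Si7-C8. As drawn, from left to right, this step is a 1,3-shift of a silyl group from carbon to oxygen. The reactant is a ketone. C1 is its carbonyl carbon: it is double-bonded to O9 and bears a methyl group and C8. C8 is a stereocentre with four different substituents: C1, Si7, one hydrogen and a pyridine ring. That ring has six atoms, one of them nitrogen, and it is joined to C8 through the ring carbon one atom removed from that nitrogen. Si7 is the silicon of a dimethylsilyl group: besides C8 it bears two methyl groups and one hydrogen, and these three substituents stay on Si7 through the step. O9 is bonded to C1 alone in the reactant. Two further bonds change their order. C8-C1 rises to a double bond, and C1-O9 drops to a single bond. The pyridine nitrogen and the methyl group on C1 are bystanders: each keeps its bonds as drawn. The product is a silyl enol ether. O9 now bridges C1 and Si7, and C8 bears one hydrogen and the pyridine ring and has ceased to be a stereocentre. As drawn, the methyl group and the ring stand on the same side of the double bond. The geometries come from B3LYP-D3(BJ)/def2-SVP; the barriers, electronic energies in the gas phase, count from the reactant at its lowest located minimum. This step's barrier reads 29.7 kcal/mol at B3LYP-D3(BJ)/def2-SVP and 27.0 kcal/mol at ωB97M-V/def2-TZVP, a move by -2.7 kcal/mol. Of its class 83 steps are computed alike: for them that move has a median of -3.5 kcal/mol, and eight of ten lie between -4.1 kcal/mol and -2.8 kcal/mol: this step lies over the upper end of that span. In eight of ten or more of these steps the class's median, added to the barrier at B3LYP-D3(BJ)/def2-SVP, gave the barrier at ωB97M-V/def2-TZVP to within 0.7 kcal/mol: on a next step of the class computed alike allow for that much. For this step the sum did not come within the allowance: 26.2 kcal/mol, 0.8 kcal/mol from its barrier at ωB97M-V/def2-TZVP; without the median added the miss is 2.7 kcal/mol; this step is itself among the 83 steps counted.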